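A: Read the groups off the drawing, `CCO[CH2:8][C:3](=O)[CH:6]=[N+:5]=[N-:1]>>CCO[CH2:8][CH:6]=[C:3]=O.[N:5]#[N:1]`. C3 is a carbonyl carbon, and apart from its oxygen it has two neighbours, C8 and C6.

B: What sits on each of them?

A: C8 is a methylene carbon, and it bears the ether oxygen of an ethoxy group. C6 carries one hydrogen and the diazo group, with N5 in the middle, drawn with a formal plus charge, and N1 at the end, drawn with a formal minus charge.

B: So the reactant is a diazo ketone with an ethoxymethyl group on the carbonyl carbon. Is there a ring anywhere in the drawn structures?

A: There is none, in the reactant or in either product. The chain is open on both sides of the arrow.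

B: Then what leaves?

A: N5 and N1 leave as a molecule of dinitrogen, `[N:5]#[N:1]`. C6-N5 breaks, and N5-N1 is a triple bond on the product side.

B: C6 needs a new partner in that case. Which atom supplies it?

A: Compare the carbon skeleton in the other product, `CCO[CH2:8][CH:6]=[C:3]=O`. There C8 is bonded to C6, and C3 is bonded to C6 and its oxygen alone. C8-C3 breaks and C8-C6 forms, so the ethoxymethyl group has moved over by one atom.

B: And what becomes of C3?

A: C3-C6 rises to a double bond. The carbon-oxygen double bond stays on C3, so C3 ends with two double bonds, and the product is a ketene.

B: Count the changes for me, and tell me what stays untouched.

A: Two bonds break, one forms, and the ethyl group and ether oxygen stay on C8 unchanged. All of this belongs to the same step.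

B: Then let us put energies on that step.

A: No structure was relaxed in a solvent: each number there rests on single points at the gas-phase geometries and is set against the gas phase; energies are electronic, at B3LYP-D3(BJ)/def2-SVP, the barrier counted from the minimum at the reactant end of the path; 0.5 kcal/mol or less counts as about the same.

B: What does this step cost?

A: The calculation finds a barrier of 42.5 kcal/mol in the gas phase.

B: For acetonitrile, the conductor-like model raises the barrier by 1.2 kcal/mol; SMD raises it by 1.7 kcal/mol.

A: For toluene, the conductor-like model raises the barrier by 0.6 kcal/mol; SMD raises it by 1.5 kcal/mol.

B: In the conductor-like model the barrier comes out 0.6 kcal/mol higher in acetonitrile than in toluene.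

A: By charge is meant the IAO charge.

B: The labelled atoms as drawn are C8, C3, C6, N5 and N1: C8-C6 forms, C8-C3 and C6-N5 break, C3-C6 rises to a double bond, and N5-N1 becomes a triple bond.

A: The labelled atoms bear 0.38 e less charge, whatever its sign, at the transition state than at the reactant end of the path.

B: Take 100 steps computed alike whose labelled atoms bear over 0.10 e less charge, signs aside, at the transition state: acetonitrile in the conductor-like model lowers the barrier in 31 of them, leaves it about the same in 36 and raises it in 33; this step is among the 33 with the higher barrier; in SMD acetonitrile raises this step's barrier.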